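Let me put two molecules on the board for you, `N[N:3]([N:12]=[O:5])[CH2:14][OH:13]` and then `[H]/N=C(\[NH:1][NH:6][OH:2])[CH3:10]`. The first reaction starts from the former and the second reaction from the latter, and the two share no atom.

Take the first reaction's molecule and read it from the middle. N3 is a nitrogen with three neighbours. One is an unlabelled amino group. One is N12, which carries O5 by a double bond, and these two atoms make up a nitroso group. The third is C14, a methylene carbon that holds the hydroxyl oxygen O13, giving a hydroxymethyl group. Count the bonds to hydrogen while you are there: two on the amino nitrogen, two on C14, one on O13, five altogether. Here is the whole change: `N[N:3]([N:12]=[O:5])[CH2:14][OH:13]>>N[N:3]=[CH2:14].[O:5]=[N:12][OH:13]`. What happens? The hydroxyl oxygen swaps partners. O13-N12 forms, N3-N12 breaks and C14-O13 breaks. C14-N3 rises to a double bond. Two bonds break and one forms. At the saddle point four of the five named atoms, N3, N12, O13 and C14, form a ring, and O5 is the labelled atom that does not belong to it. The hydrogen on O13 stays on O13 throughout. At the end you have two molecules: `N[N:3]=[CH2:14]`, in which the amino group is still on N3 and C14 has become a terminal methylene carbon, and `[O:5]=[N:12][OH:13]`, nitrous acid, with the hydroxyl O13 now on N12.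

Now the second reaction's molecule. Its centre is an unlabelled carbon with three groups on it: an imine nitrogen that bears one hydrogen, the methyl group C10 with H10 among its three hydrogens, and the chain N1, N6, O2. In the chain N1 and N6 each carry one hydrogen, and O2 is a hydroxyl oxygen. The bonds to hydrogen come to seven: one on the imine nitrogen, one on N1, one on N6, one on O2 and three on C10. Written out, the change is `[H]/N=C(\[NH:1][NH:6][OH:2])[CH3:10]>>[H]/N=C(\[NH+:1]=[N:6]\[H])[CH2-:10].[OH2:2]`. O2-H10 forms, C10-H10 breaks and N6-O2 breaks. N6-N1 rises to a double bond. Again two bonds break and one forms. H10 leaves the methyl carbon and ends on the hydroxyl oxygen, which departs from N6 with two hydrogens on it: `[OH2:2]`, water. What stays is `[H]/N=C(\[NH+:1]=[N:6]\[H])[CH2-:10]`, drawn with a formal positive charge on N1, a formal negative charge on C10 and the imine group untouched.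

Where are the two alike, read off the drawings? Each starts from a single open-chain molecule with several nitrogen atoms. Each has a hydroxyl oxygen that ends up in the small molecule that departs, and each leaves a new double bond to nitrogen in the fragment that stays. They part in much else. In the first reaction the oxygen moves to a nitrogen and takes the nitroso group with it; in the second reaction the oxygen picks up a hydrogen from carbon. The first reaction ends in two fragments drawn without formal charges; the fragment of the second reaction carries two. The skeletons, the groups and the number of hydrogens differ too. Sorting the pair by what the drawings show, one or more of the bonds that form or break in the second reaction end at a hydrogen atom, in the first reaction none does; both start from one molecule and end as more than one.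

The level is ωB97M-V/def2-TZVP on geometries from B3LYP-D3(BJ)/def2-SVP in the gas phase throughout; each barrier is counted from the minimum at the reactant end of the path. Zero-point and thermal terms come from a frequency calculation at B3LYP-D3(BJ)/def2-SVP, at 298.15 K. From electronic energy to free energy, the first reaction's barrier in kcal/mol reads 63.3 (electronic energy), 59.9 (zero-point energy added), 60.1 (enthalpy), 60.1 (free energy, harmonic, 1 atm), 60.0 (free energy, low modes after Grimme, 1 M). The barrier of the second reaction, kind by kind, in kcal/mol: 63.8 (electronic energy), 58.5 (with zero-point energy), 58.3 (enthalpy), 59.1 (free energy, harmonic, 1 atm), 59.1 (free energy, low modes after Grimme, 1 M). Moving the standard state from 1 atm to 1 M leaves both free-energy barriers as they are: in each reaction one species goes in and one saddle point comes out. What is left of the last step once the standard state is set aside, -0.1 in the first reaction and 0.0 kcal/mol in the second, is the low modes' treatment after Grimme.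

With nitrous acid departing on one side and water on the other, in electronic energy and in free energy (low modes after Grimme, 1 M) alike the two barriers lie within 1.0 kcal/mol of each other. One hydrogen changes its neighbour where water departs, and in the calculation zero-point energy shifts the second reaction's barrier by -5.3 and the first reaction's by -3.4 kcal/mol; 1.9 kcal/mol lies between the two steps, and the lower one is the second reaction's. You counted the bonds to hydrogen off the two starting drawings a moment ago, and the first reaction has five modes above 2,500 cm-1 in the reactant and five at the saddle point; the second has seven and six; in both the first count equals the number of bonds to hydrogen atoms. Keep your eye on C10-H10, which breaks in the second reaction: the modes above 2,500 cm-1 move the first reaction's barrier by +0.4 and the second's by -4.6 kcal/mol: the second reaction's part is the lower by 5.0 kcal/mol; all other modes together move the first's by -3.8 and the second's by -0.7 kcal/mol. For a pair in which one member alone moves a hydrogen, the zero-point step is the lower where a hydrogen is among the atoms whose bonds form or break, as in 78 of 100 pairs of this kind. The modes above 2,500 cm-1 are the stretches of the bonds to hydrogen; in the second reaction the hydrogen whose bond breaks has no such stretch at the saddle point, and that stretch's zero-point energy comes off the barrier. Back with the reaction that gives nitrous acid and its computed relatives, among the 2,894 reactions from one molecule with no hydrogen among the atoms whose bonds form or break, whose changing bonds close a ring of four, the zero-point step has a median of -1.9 and its first and last tenth at -3.3 and -0.8 kcal/mol: the first reaction's, -3.4 kcal/mol, lies below the first. Lastly, for the reaction that gives water, -5.3 kcal/mol is the second reaction's zero-point step; the 345 reactions from one molecule, where a hydrogen goes from carbon to oxygen, have a median of -4.1, with the first tenth at -5.2 and the last at -2.9 kcal/mol: it lies below the first.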